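The drawn structures differ at one spot: the ketene `O=[C:2]=[CH:3]F` carries fluorine on C3, and the ketene `O=[C:2]=[CH:3]Cl` carries chlorine there. The partner in both members is the aldehyde `COC(=O)OC[CH:1]=[O:7]`, whose carbonate side chain hangs on C1. Two bonds form, C3-C1 and C2-O7. C3-C2 and C1-O7 each drop to a single bond. The product `COC(=O)OC[C@@H:1]1[O:7][C:2](=O)[C@H:3]1F` holds a four-membered ring. The one change sits directly on C3, an atom that gains a bond.

What should the swap of halogen do? The forecaster reasoned that fluorine would withdraw electrons more strongly and make C2 more electrophilic. It also expected fluorine to destabilise the starting ketene through its lone pairs and to shed that penalty once C3 turns tetrahedral. The smaller fluorine should also leave the aldehyde carbon a freer approach to C3. Chlorine should absorb developing charge at C3 more readily, and that should offset part of the fluoro advantage. The forecaster concluded that the fluoro member would have the lower barrier, with that offset trimming the gap.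

For the energies, energies are given in electronic energy at ωB97M-V/def2-TZVP//B3LYP-D3(BJ)/def2-SVP in the gas phase, unless something else is named, and a barrier is counted from the separated molecules. The blind forecast that the fluoro member would have the lower barrier holds: the barrier in electronic energy above the separated molecules at ωB97M-V/def2-TZVP//B3LYP-D3(BJ)/def2-SVP in the gas phase for the chloro member, 16.7 kcal/mol, is higher than that for the fluoro member, 12.1 kcal/mol. On the size of the gap, the blind forecast of 1.5 kcal/mol for the gap by which the fluoro member would lie below the other, both barriers taken in electronic energy above the separated molecules at ωB97M-V/def2-TZVP//B3LYP-D3(BJ)/def2-SVP in the gas phase, came out 3.1 kcal/mol too small. In the calculation, the barrier in electronic energy above the separated molecules at ωB97M-V/def2-TZVP//B3LYP-D3(BJ)/def2-SVP in the gas phase of the chloro member lies 4.6 kcal/mol above that of the fluoro member. Alongside it, the barrier in electronic energy above the separated molecules at B3LYP-D3(BJ)/def2-SVP in the gas phase for the chloro member, 11.8 kcal/mol, is higher than that for the fluoro member, 7.6 kcal/mol.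

What do the two transition states look like? The halogen stands on C3. The bond to ask about next is C3-C1. C3-C1 at the transition state of the chloro member, 2.26 Å, is shorter than that bond at the transition state of the fluoro member, 2.37 Å. The other forming bond is C2-O7. By bond order is meant the Wiberg bond order in the IAO basis, at B3LYP-D3(BJ)/def2-SVP. The two members are about the same in the C2-O7 distance and the mean share of their change in bond order that the two forming bonds have made, all at the transition state. As for the position on the path, the transition state is early in both members.

How evenly do the two bonds change? The synchronicity at the transition state of the fluoro member, 0.84, is smaller than that at the transition state of the chloro member, 0.92.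

Where does the step end? The reaction energy in electronic energy between the separate, relaxed molecules of the two sides at ωB97M-V/def2-TZVP//B3LYP-D3(BJ)/def2-SVP in the gas phase for the chloro member, -39.2 kcal/mol, is higher than that for the fluoro member, -46.0 kcal/mol.

How does the barrier go with the C3-C1 distance at the transition state?

In this pair the lower barrier in electronic energy above the separated molecules at ωB97M-V/def2-TZVP//B3LYP-D3(BJ)/def2-SVP in the gas phase goes with the longer C3-C1 distance at the transition state.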